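`[CH2:10]1[C@@H:1]([C:8]([NH:5]O)=[O:6])[N:11]([C:2]([c:3]2[cH:4]cc(cc2)C#Cc2ccc(F)cc2)=[O:9])[CH2:7][C@@H]1O`

The part that moves is the bond C2-N11, between the carbonyl carbon C2 and the nitrogen N11 of a pyrrolidine ring that carries a hydroxyl group and, at C1, a hydroxamic acid group through C8. The molecule is this: `[CH2:10]1[C@@H:1]([C:8]([NH:5]O)=[O:6])[N:11]([C:2]([c:3]2[cH:4]cc(cc2)C#Cc2ccc(F)cc2)=[O:9])[CH2:7][C@@H]1O` What happens here is a rotation about the bond from carbon to nitrogen in a tertiary amide. C2 also holds O9 and, through C3, a benzene ring that leads along an alkyne to a fluorophenyl ring, while N11 holds the ring carbons C1 and C7. C1 and C7 trade places: C1 is on the side of O9 at the start, C7 at the end. Both energies and geometries were computed with OrbMol v2, a neural network potential.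

The forecaster began from the nitrogen, whose lone pair donates into the carbonyl and gives C2-N11 partial double-bond character; twisting the bond breaks that donation, and it expected N11 to pyramidalise and the bond to stretch at the transition state. It took the cost of an ordinary tertiary amide in the gas phase as its base, then reasoned that the aryl ring, by donating into the same carbonyl, weakened the donation from nitrogen. It also judged that crowding twisted the aryl ring in the starting form and that this strain eased at the transition state, with both effects pulling the barrier down. Against that, it placed H5 on O9 in a small ring at the start, as C1 carrying C8 lay on the oxygen side, and reckoned that losing this contact added some cost, partly repaid if the same hydrogen reached the pyramidal N11 at the transition state. For the end, it saw C7 beside O9, the aryl group pressing against C1 and its hydroxamic substituent, and the hydrogen bond to O9 gone. It allowed for some compensation from the ring hydroxyl or the hydroxamic group, perhaps through a contact with the aryl ring, and still placed the end above the start.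

The potential aims to copy ωB97M-V/def2-TZVPD. The geometry comes first. C2-N11 comes to 1.44 Å at the saddle, against 1.36 Å at the start and 1.36 Å at the end. At the start the sum of the three bond angles at N11 is 356°, at the saddle point about 330°, at the end 358°. The torsion O9-C2-N11-C7 moves from about 160° at the start to 58° in the transition structure and to about 0° at the end. At the saddle point the torsion O9-C2-N11-C1 comes to -60°; it is about 5° at the start and about -165° at the end. At the transition state C1 and C7 straddle the carbonyl plane and lean toward O9. At the start the contact H5···O9 is 2.0 Å, at the saddle point 2.9 Å, at the end 5.3 Å. A turn about C8-C1 comes with the motion, and at the transition state the torsion angle O6-C8-C1-C10 comes to 37°; it is about 25° at the start and about 70° at the end. A turn about C2-C3 comes with the motion, and the tilt about C2-C3, counted from flat, is about 40° at the start, about 5° at the saddle and about 65° at the end.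

The measure is gas-phase electronic energy, from the starting form. The path passes through a saddle point 18.1 kcal/mol above the start. The path started from a single initial conformer. The second minimum sits 5.1 kcal/mol above the first, which leaves a barrier of 13.0 kcal/mol for the way back. Only one of the two paths over the top was computed.

Against the forecast, the guess of 15.0 kcal/mol for the barrier lay 3.1 kcal/mol too low. On the end minus the start the forecaster gave 3.0 kcal/mol, which is 2.1 kcal/mol too low. The forecast of 1.44 Å for the axis at the saddle point met the computed value.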